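As drawn, the step is `C1(F)(C(=O)N([C@@H]2O[C@@H]([C@@H](O)C2)CO)C=C[C@]1(O)[C:7]#[CH:8])F.COc1ccc(cc1)[N:5]=[N+:3]=[N-:2]>>C1[C@H](N2C=C[C@@]([c:7]3[n:5](-c4ccc(OC)cc4)[n:3][n:2][cH:8]3)(O)C(F)(C2=O)F)O[C@H](CO)[C@H]1O`. The substrate holds a terminal alkyne, C7 triple-bonded to C8, on a ring carbon that also bears a hydroxyl group. The anisyl azide holds the chain N5, N3, N2, with N5 bonded to the methoxyphenyl ring.

C8-N2 forms and C7-N5 forms, which closes a triazole ring in the product. There N5 bears the methoxyphenyl ring, and the neighbouring C7 bears the ring carbon with the hydroxyl group. Read left to right, the step is a cycloaddition of an azide to a terminal alkyne that gives the 1,5-triazole.

How high should the barrier be? The forecaster was given the structures, the changing bonds, the method and the questions, and no number. The forecaster reasoned that the azide must bend and the alkyne must distort before much bonding could be gained. It expected the methoxyphenyl group to make the azide a slightly better donor. The forecaster expected the hydroxyl group and the nearby difluoromethylene and lactam carbonyl groups to draw electron density from the alkyne. That should lower its acceptor orbitals and reduce the barrier a little. The forecaster reasoned that the drawn orientation would bring the aryl ring close to the tertiary carbinol centre. This should count against the reaction. The forecaster concluded that these effects would leave the barrier slightly above that of a simple aryl azide with a plain terminal alkyne.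

Where should the two new bonds stand at the transition state? The forecaster reasoned that the groups around C7 and the aryl ring on N5 would hold that pair further apart. It expected the open terminal carbon C8 to approach N2 more closely.

How high is the barrier in the calculation? A neural network potential named OrbMol v2 supplied the coordinates and energies. The potential stands in for ωB97M-V/def2-TZVPD. Energies and geometries both carry a correction from a small network trained on related steps at the potential's target DFT level. Throughout, the zero is the complex of the two partners, in gas-phase electronic energy. The calculation arrives at a 23.8 kcal/mol barrier. The blind guess of 22.0 kcal/mol for the barrier came out 1.8 kcal/mol too low. The barrier counts from one conformer and arrangement of the partners, and a lower one may exist.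

What energy separates the two sides of the reaction? The step carries a -66.1 kcal/mol reaction energy, from start to end of the path.

What do the changing bonds look like at the saddle point? GFN2-xTB gave both the charges and the Wiberg bond orders. The alkyne has a bond order of 2.58 for C8-C7 in the transition structure. The azide chain has a bond order of 1.46 for N5-N3 and a bond order of 2.05 for N3-N2. The forming bonds carry a bond order of 0.30 for C8-N2 and a bond order of 0.22 for C7-N5.

How long are the new bonds? In the product, the optimised structure shows a C8-N2 length of 1.35 Å in the path's last minimum and a C7-N5 distance of 1.36 Å at the path's end.

At the transition state, the terminal carbon and its nitrogen partner stand at a C8-N2 distance of 2.07 Å at the transition state. The guess of 2.08 Å for C8-N2 turned out 0.01 Å too long. The other pair stands at a C7-N5 distance of 2.20 Å at the transition state. The guess of 2.23 Å for C7-N5 proved 0.03 Å too long.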